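`CC(=C\O)/[CH:1]=[N:5]/C.O=[CH2:8]`

I start with the left side as drawn. C1 carries one hydrogen and is double-bonded to N5. N5 carries a methyl group. On its other side C1 is joined to a carbon that bears a second methyl group and a double bond to a carbon with a hydroxyl group. The partner is formaldehyde: C8 has its oxygen and two hydrogens, and H8 is one of those hydrogens. I write the whole step down: `CC(=C\O)/[CH:1]=[N:5]/C.O=[CH2:8]>>C/C(=C\O)[CH2:1][N:5](C)[CH:8]=O`.

Now I compare the two sides. C1 has picked up H8. N5 has picked up C8. C8 keeps its oxygen and its other hydrogen, so it ends as a formyl group on N5. That settles the list. C1-H8 forms. N5-C8 forms. C8-H8 breaks. C1-N5 drops to a single bond. All four changes belong to the same step. At the saddle point the reacting atoms form a ring of four atoms: C1, N5, C8 and H8.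

Next I fix the geometry. The saddle point and the minima on both sides were optimised at B3LYP-D3(BJ)/def2-SVP. Every other level here is a single point on those same structures.

Two questions are open. How high does this saddle point stand above the two separated molecules? And what does each change of level do to that number?

I set my convention. What follows is electronic energy at B3LYP-D3(BJ)/def2-SVP in the gas phase wherever nothing else is named, with each barrier counted from the separated molecules.

I take the shifts ahead of any barrier, and I begin with the dispersion term of the geometry's own level. At B3LYP-D3(BJ)/def2-SVP, in electronic energy, the D3(BJ) dispersion term lowers the barrier, counted from the separated molecules, by 5.0 kcal/mol.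

I write that down and turn to the next shift. In electronic energy in the gas phase, the change from B3LYP-D3(BJ)/def2-SVP to M06-2X/def2-TZVP//B3LYP-D3(BJ)/def2-SVP raises the barrier, counted from the separated molecules, by 5.2 kcal/mol.

One shift remains. In electronic energy in the gas phase, the change from B3LYP-D3(BJ)/def2-SVP to ωB97M-V/def2-TZVP//B3LYP-D3(BJ)/def2-SVP raises the barrier, counted from the separated molecules, by 5.3 kcal/mol.

Now I go back to the first question and take the levels in the same order, with the geometry's own at the head. The barrier in electronic energy above the separated molecules in the gas phase, always with the saddle point and the minima on both sides as optimised at B3LYP-D3(BJ)/def2-SVP, comes to 40.5 kcal/mol at B3LYP-D3(BJ)/def2-SVP, 45.5 kcal/mol at B3LYP/def2-SVP, 45.7 kcal/mol at M06-2X/def2-TZVP and 45.8 kcal/mol at ωB97M-V/def2-TZVP.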